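`c1ccc([N-:5][N+:3]#[CH:8])cc1.c1csc([CH:6]=[O:2])c1`

C8-O2 and N5-C6 have to be made, and C8-N3 and O2-C6 each have to give up one bond, between the labelled atoms of `c1ccc([N-:5][N+:3]#[CH:8])cc1.c1csc([CH:6]=[O:2])c1>>c1ccc([N:5]2[N:3]=[CH:8][O:2][C@H:6]2c2cccs2)cc1`.

The step drawn here, read from left to right, is a 1,3-dipolar cycloaddition of a nitrile imine to a carbonyl group.

What does the nitrile imine look like? It is `[CH:8]#[N+:3][N-:5]c1ccccc1`, a chain of three atoms. C8 is the carbon end and bears one hydrogen. A triple bond joins it to N3, which carries a formal positive charge. A single bond joins N3 to N5, the nitrogen end, which carries a formal negative charge and bears a phenyl ring.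

What does the carbonyl partner bring? It is `[O:2]=[CH:6]c1cccs1`, an aldehyde on a thiophene ring. C6 is the aldehyde carbon. It bears one hydrogen and the thiophene ring, joined through the ring carbon beside sulfur. O2 is double-bonded to C6 and bears nothing else.

Which end of the chain meets which end of the carbonyl group? C8 meets O2, and N5 meets C6. At the saddle point the reacting atoms C8, N3, N5, C6 and O2 form a ring of five atoms.

What becomes of the multiple bonds? C8-N3, a triple bond as drawn, is a double bond in the product. O2-C6 drops to a single bond. Every link between atoms in the two reactants is still present in the product.

What is new in the product? It is `[CH:8]1=[N:3][N:5](c2ccccc2)[C@H:6](c2cccs2)[O:2]1`, a neutral molecule with a five-membered ring closed by the new bonds C8-O2 and N5-C6. C8 now bears O2, and N5 bears the phenyl ring with no formal charge. C6 is now a stereocentre, drawn as one configuration, with O2, N5, the thiophene ring and one hydrogen on it.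

In this class two molecules meet at the saddle point; level, geometries and harmonic frequencies: B3LYP-D3(BJ)/def2-SVP, gas phase; both barriers count from the separated molecules.

The energy that vibrations keep at absolute zero, the zero-point energy, differs between starting point and saddle point: that difference is added.

2.0 kcal/mol in electronic energy, 2.9 kcal/mol with zero-point energy: a correction of +0.9 kcal/mol.

Over 39 counted reactions of the class: a median of +1.4 kcal/mol, +0.8 kcal/mol to +1.9 kcal/mol for four in five.

Adding 1.4 kcal/mol to the electronic barrier of each of these reactions gave the one with zero-point energy to within 0.6 kcal/mol in at least four cases in five: the margin to keep.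

Here: 3.4 kcal/mol by the sum, 2.9 kcal/mol by the calculation: 0.5 kcal/mol apart, inside the margin.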